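I start with what the forecaster had in front of it. It had the structures, the bonds that change, the level, the medium and the question. It had no number of the calculation: no length, no energy, no charge. I will keep to that same order here: structures, then expectation, then numbers.

Here is the step as drawn: `C[CH:6]=[N+:2]=[N-:5].CC(C)[C:1]#[C:9]C>>CC(C)[C:1]1=[C:9](C)[C@H:6](C)[N:2]=[N:5]1`.

As drawn, from left to right, this step is a 1,3-dipolar cycloaddition of a diazo compound to an alkyne.

Partner A is `C[CH:6]=[N+:2]=[N-:5]`, which bears N2, N5 and C6, and partner B is `C[C:9]#[C:1]C(C)C`, which bears C1 and C9.

I read the labels with care. In partner A, C6 carries a methyl group and one hydrogen. N2 is the middle nitrogen, with the formal plus charge. N5 is the end nitrogen, with the formal minus charge. In partner B, C1 carries the isopropyl group and C9 carries the methyl group. C1 and C9 share the triple bond.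

Now the drawn product. C6 is joined to C9. N5 is joined to C1. Two bonds form, C6-C9 and N5-C1. C6-N2 drops to a single bond. The atoms C6, N2, N5, C1 and C9 close into a ring of five atoms. N2 and N5 are joined by a double bond in that ring, and C1 and C9 by another. C6 ends up as a stereocentre with a hydrogen and a methyl group on it.

That is all anyone can read off. Now I follow the forecaster.

The forecaster reasoned that C6 was the nucleophilic end of partner A. It reasoned that the frontier orbital of partner A was large at C6. The methyl group on C6 should make that tendency stronger. C6-C9 should therefore be the shorter new bond at the transition state. It reasoned that the isopropyl group on C1 would hold N5-C1 back. That bond was expected to be the longer one.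

Next I follow its thoughts on the barrier. The forecaster judged that partner B lacked activation and would react slowly. It reasoned that the electronic gap between the partners would be large. The forecaster thought that the two alkyl groups would raise the occupied orbital of partner B a little. Those same groups should add cost as the new bonds closed in. Loss of the linear shape of partner B and bending of partner A should also cost energy. From all this the forecaster inferred one figure for the barrier.

The forecaster pictured the new bonds as partly formed and partner A as bent in part. It expected a central transition state.

Now I turn to the calculation, one question at a time. I begin with the two distances between the partners. The calculation puts C6-C9 at 2.29 Å at the transition state. The forecast of 2.20 Å for C6-C9 proved 0.09 Å too short, which counts as a hit. The same structure has N5-C1 at 2.32 Å. The forecast of 2.42 Å for N5-C1 proved 0.10 Å too long, which counts as a hit. For a yardstick I take the finished ring, which has C6-C9 at 1.50 Å at the product end of the path and N5-C1 at 1.44 Å.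

Energy is the next question. The setting, unless another is named: electronic energy, ωB97M-V/def2-TZVP//B3LYP-D3(BJ)/def2-SVP, the gas phase, with a barrier measured from the separated molecules. I want the two ends of the path in view. The calculation reports a reaction energy that comes to -58.6 kcal/mol between the separate, relaxed molecules of the two sides, in electronic energy at ωB97M-V/def2-TZVP//B3LYP-D3(BJ)/def2-SVP in the gas phase.

What does it cost to bring the partners into shape for the new bonds? The electronic distortion energy of partner A at B3LYP-D3(BJ)/def2-SVP in the gas phase, 16.6 kcal/mol, is larger than that of partner B, 11.1 kcal/mol. The 16.6 kcal/mol of electronic energy to distort partner A, the 11.1 kcal/mol of electronic energy to distort partner B and the electronic interaction energy of -13.8 kcal/mol between them add up to the barrier of 13.9 kcal/mol in electronic energy above the separated molecules at B3LYP-D3(BJ)/def2-SVP in the gas phase.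

I also want the height on more than one footing. Level after level on the same structures (the saddle point and the minima on both sides, from B3LYP-D3(BJ)/def2-SVP), the barrier in electronic energy above the separated molecules in the gas phase reads 13.9 kcal/mol at B3LYP-D3(BJ)/def2-SVP, 16.8 kcal/mol at M06-2X/6-311+G(d,p), 15.7 kcal/mol at M06-2X/6-31G(d), 19.0 kcal/mol at M06-2X/def2-TZVP and 17.1 kcal/mol at ωB97M-V/def2-TZVP. The blind forecast of 22.0 kcal/mol for the barrier in electronic energy above the separated molecules at ωB97M-V/def2-TZVP//B3LYP-D3(BJ)/def2-SVP in the gas phase proved 4.9 kcal/mol too high.

That leaves the look of the transition state. Charges are IAO charges and bond orders are Wiberg bond orders in the IAO basis, at B3LYP-D3(BJ)/def2-SVP. I start with the two new bonds, where the bond order of C6-C9 at the transition state, 0.28, and that of N5-C1, 0.24, are about the same. C6-C9 has covered 28% of the way to its product bond order at the transition state, and N5-C1 has covered 23% of the way to its product bond order. On average the two forming bonds stand at 25% of their change in bond order. The calculation assigns the pair a synchronicity of 0.89 at the transition state. The bonds already present in the partners come to a bond order of 1.31 for C6-N2 at the transition state, a bond order of 2.51 for C9-C1 and a bond order of 2.27 for N2-N5. Charge moves as well: partner A has given up 0.08 e of charge at the transition state, and partner B has taken up 0.08 e of charge at the transition state. Along the path the bonds change in one stage. The blind forecast that the transition state would be central does not hold: the saddle point is early.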